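The drawn reaction is `[C@]12(/[CH:5]=[CH:9]/C(C)=O)C(C[C@H](O[C@H]3[C@@H]([C@H]([C@@H]([C@@H](CO)O3)O)O)O)C[C@]1(O2)C)(C)C.[CH:3]1=[CH:7][CH:2]=[CH:1]C1>>O[C@H]1[C@@H]([C@H](O[C@H]([C@@H]1O)O[C@H]1CC(C)([C@]2([C@](O2)(C1)C)[C@H:5]1[C@H:9](C(C)=O)[C@H:1]2C[C@@H:3]1[CH:7]=[CH:2]2)C)CO)O`. On the left, the substrate carries a double bond between C9 and C5. C9 bears the acetyl group, and C5 bears a ring carbon of an epoxide. That epoxide belongs to a ring system which holds a sugar through an oxygen atom. The cyclopentadiene has double bonds between C3 and C7 and between C2 and C1, and a methylene group joins C3 to C1 to close its ring. On the right, C5-C3 and C9-C1 are new bonds, and the methylene group bridges C3 and C1. Two bonds form. C9-C5 turns into a single bond, as do C3-C7 and C2-C1, and C7-C2 becomes a double bond.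

In kind, the step is a Diels-Alder reaction.

The forecaster was shown the drawings, the changing bonds, the method and what was asked, and no number. The forecaster reasoned that the acetyl group would polarise the alkene and place the largest acceptor coefficient on C5. The forecaster expected charge flowing from the diene to favour early development of C5-C3. C5-C3 was therefore expected to be the shorter forming bond at the saddle point, and C9-C1 was expected to be the longer one. The forecaster argued that the fully substituted epoxide carbon on C5 would resist close approach and moderate the difference between the two lengths. The forecaster judged the effect of the epoxide oxygen on the alkene to be small.

For the barrier, the forecaster reasoned from a simple enone meeting cyclopentadiene in the gas phase with no Lewis acid. The forecaster assumed that the large substrate would offer additional contact between the partners, which should place the reference energy beneath that of the separated partners. The forecaster thought that the substituent on C5 would add cost and remove some of the electrophilicity of the alkene. These effects together should fix the value of the barrier in the forecast.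

Now the calculation. The neural network potential OrbMol v2 yielded both energies and geometries. The potential approximates ωB97M-V/def2-TZVPD. Energies and geometries both include a correction from a small network taught on like steps at the potential's target DFT level. The measure is gas-phase electronic energy, from the partners' complex.

For this step the calculation arrives at a barrier that comes to 24.9 kcal/mol. The blind guess of 19.0 kcal/mol for the barrier was 5.9 kcal/mol too low. Across the whole step, the computed energies give a -13.9 kcal/mol reaction energy between the minima at either end. One arrangement and conformer of the partners was followed, and a lower one may exist.

The next question concerns the bonds at the saddle point. The charges and the Wiberg bond orders are from GFN2-xTB. The two new bonds appear there with a bond order of 0.37 for C5-C3 in the transition state and a bond order of 0.26 for C9-C1. The double bond of the substrate shows a bond order of 1.44 for C9-C5. Within the cyclopentadiene ring, the optimised structure has a bond order of 1.44 for C3-C7, a bond order of 1.39 for C7-C2 and a bond order of 1.49 for C2-C1.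

The finished bonds give the scale for the distances, with C5-C3 measuring 1.57 Å at the path's end and C9-C1 measuring 1.58 Å at the product end of the path.

Turning to the geometry of the saddle point, the bond at C5 appears with C5-C3 measuring 2.14 Å at the saddle point. The guess of 2.13 Å for C5-C3 proved 0.01 Å too short. The bond at C9 appears with C9-C1 measuring 2.31 Å at the saddle. The guess of 2.37 Å for C9-C1 ended up 0.06 Å too long.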